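In `[H]/N=C\[C:2](/C=[C:7](/C)[CH2:3][OH:5])=[O:8]>>[O:5]=[CH2:3].[H]/N=C\[C:2]1([OH:8])C=[C:7]1C`, C2-C7 and O8-H5 have to be made and C3-C7 and O5-H5 have to be broken: how high is the barrier, and what do I allow for on a next step of this sort?

In this step a carbon-carbon bond forms, a hydrogen-oxygen bond forms, a carbon-carbon bond breaks, a hydrogen-oxygen bond breaks, a carbon-oxygen single bond becomes a double bond and a carbon-oxygen double bond becomes a single bond; the steps of its class, steps that start from one molecule, taken from two public data sets and computed anew, all share this pattern of bonds between the same elements. The class takes in which changing bonds share an atom and leaves out all else in a structure; in size the members go up to 10 non-hydrogen atoms.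

The reactant is an open chain. C2 is a ketone carbon: it carries O8 by a double bond, with the imine carbon on one side and, on the other, the alkene carbon that is double-bonded to C7. C7 bears a methyl group and C3, and C3 is the methylene carbon of an alcohol whose oxygen O5 carries H5. C3-O5 rises to a double bond and C2-O8 drops to a single bond. At the saddle point the reacting atoms form a ring of six atoms. One product is formaldehyde, made of C3 and O5. The other is a cyclopropene: its new three-membered ring holds C2, C7 and the alkene carbon between them, and C2 now bears a hydroxyl group, made of O8 and the former H5, beside the imine carbon.

Both barriers are electronic energies in the gas phase, counted from the minimum at the reactant end of the path, on geometries from B3LYP-D3(BJ)/def2-SVP. The barrier of this step: 78.5 kcal/mol at M06-2X/def2-TZVP; 80.6 kcal/mol at ωB97M-V/def2-TZVP; the move, +2.1 kcal/mol. Its class, 178 steps computed alike, has a median of +0.4 kcal/mol for that change, with eight of ten from -0.5 kcal/mol to +2.2 kcal/mol: this step lies inside that span. In the median the class hardly moves, by +0.4 kcal/mol: what matters is the allowance; for a next step of this class computed alike, add the class's median to its barrier at M06-2X/def2-TZVP and allow 1.8 kcal/mol either way for the barrier at ωB97M-V/def2-TZVP: in the class itself that held for eight of ten or more of the steps. With nothing added this step's barriers at M06-2X/def2-TZVP and at ωB97M-V/def2-TZVP lie 2.1 kcal/mol apart; adding the median gives 78.9 kcal/mol and leaves 1.7 kcal/mol: within the allowance. This step is itself among the 178 steps counted.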